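`C[Si](C)(C)[C:6](=[CH2:7])[CH2:1][O:2][C:8]#[N:4]>>C[Si](C)(C)[C:6]([CH2:7][N:4]=[C:8]=[O:2])=[CH2:1]`

`COC(=O)O[C:6](=[CH2:7])[CH2:1][O:2][C:8]#[N:4]>>COC(=O)O[C:6]([CH2:7][N:4]=[C:8]=[O:2])=[CH2:1]`

Each of the two reactions drawn here, read from left to right, is a [3,3]-sigmatropic rearrangement of an allylic cyanate or thiocyanate to an isocyanate or isothiocyanate.

One group is all that separates the two structures: at C6 the trimethylsilyl member carries a silicon atom with three methyl groups, and the methoxycarbonyloxy member carries an oxygen atom that links C6 to a carbonyl carbon bearing a methoxy group. The rest of the drawing is common to both. Each reactant is an allylic cyanate: the methylene carbon C1 is bound to C6 and to O2, O2 is bound to the cyano carbon C8, C8 is triple-bonded to N4, and C6 is double-bonded to the terminal methylene carbon C7. In both reactions the new bond N4-C7 forms and O2-C1 breaks. Over the same six atoms, C8-O2 rises to a double bond, C1-C6 rises to a double bond, C6-C7 drops to a single bond, and N4-C8, triple in the reactant, is double in the product. The changed group stands on C6, the central carbon of the allyl unit and itself one of the six atoms: C6 neither gains nor loses a bond, and it is the direct neighbour of C1 and C7, which do. Each product is an allylic isocyanate, with the nitrogen N4 on C7 and with C1 as the new terminal methylene carbon.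

Two barriers that lie 1.0 kcal/mol or less apart count as too close to call; the energies at both levels rest on the geometries optimised at B3LYP-D3(BJ)/def2-SVP; for either member a barrier is the height above the reactant at its lowest located minimum; the numbers compared are electronic energies in the gas phase. At B3LYP-D3(BJ)/def2-SVP, the trimethylsilyl member has a barrier of 15.2 kcal/mol and the methoxycarbonyloxy member one of 18.9 kcal/mol: the two lie 3.7 kcal/mol apart, and the trimethylsilyl member has the lower barrier. The barriers at B3LYP-D3(BJ)/def2-TZVP are 12.9 kcal/mol for the trimethylsilyl member and 15.1 kcal/mol for the methoxycarbonyloxy member, a gap of 2.2 kcal/mol with the trimethylsilyl member as the lower. Going from B3LYP-D3(BJ)/def2-SVP to B3LYP-D3(BJ)/def2-TZVP, the barrier of the trimethylsilyl member moves by -2.3 kcal/mol, that of the methoxycarbonyloxy member by -3.8 kcal/mol: the gap (the methoxycarbonyloxy member's barrier less the trimethylsilyl member's) goes from +3.7 kcal/mol to +2.2 kcal/mol and so moves by 1.5 kcal/mol. Taking the counted pairs of the class together, 206 pairs of 148 reactions, the median size of a barrier's move is 2.0 kcal/mol, that of a gap's move 0.4 kcal/mol; 0.7 kcal/mol or less holds for eight of ten gaps; counted over the 141 pairs whose gap is called at B3LYP-D3(BJ)/def2-SVP: the same order at B3LYP-D3(BJ)/def2-TZVP in 134, the other order in none, too close to call in 7; the count holds this pair too. When a further pair of the class is taken up, carry the gap over from B3LYP-D3(BJ)/def2-SVP to B3LYP-D3(BJ)/def2-TZVP unchanged and allow 0.7 kcal/mol, which covers eight cases of ten; against a gap's 0.4 kcal/mol, a barrier's own median move is 2.0 kcal/mol: twice as much or more; these numbers are on the change of level alone, not on how true either level is. The gap of this pair moves by 1.5 kcal/mol, which lies beyond the 0.7 kcal/mol of eight in ten; and the order stands: the lower barrier is the trimethylsilyl member's at B3LYP-D3(BJ)/def2-SVP and at B3LYP-D3(BJ)/def2-TZVP.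

How often such an estimate holds was counted on some computed cases of the class; for further cases it may hold less often.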